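`FC(F)(F)[C:5]([CH:8]=[C:9]=[O:1])=[O:3].C[C:10]#[CH:6]>>C[c:10]1[c:9](=[O:1])[cH:8][c:5](C(F)(F)F)[o:3][cH:6]1`

`FC(F)(F)[C:5]([CH:8]=[C:9]=[O:1])=[O:3].Fc1ccc([C:10]#[CH:6])cc1>>Fc1ccc(-[c:10]2[c:9](=[O:1])[cH:8][c:5](C(F)(F)F)[o:3][cH:6]2)cc1`

One class holds both reactions shown: taken from left to right as drawn, either one is a [4+2] cycloaddition of an alpha-oxoketene with an alkyne to a 4H-pyran-4-one.

The left-hand side of the methyl member and that of the 4-fluorophenyl member share one alpha-oxoketene, `FC(F)(F)[C:5]([CH:8]=[C:9]=[O:1])=[O:3]`. In it, C5 carries a trifluoromethyl group and the carbonyl oxygen O3, and is bonded to C8; C8 is doubly bonded to C9, and C9 doubly bonded to O1. Its partner on the left-hand side is a terminal alkyne: `C[C:10]#[CH:6]` in the methyl member, `Fc1ccc([C:10]#[CH:6])cc1` in the 4-fluorophenyl member. In each alkyne, C6 bears a hydrogen atom and is triple-bonded to C10. The right-hand side is a single molecule: `C[c:10]1[cH:6][o:3][c:5](C(F)(F)F)[cH:8][c:9]1=[O:1]` in the methyl member, `[O:1]=[c:9]1[cH:8][c:5](C(F)(F)F)[o:3][cH:6][c:10]1-c1ccc(F)cc1` in the 4-fluorophenyl member. Each of these molecules contains a six-membered ring of five carbon atoms and one oxygen atom. In both reactions, two bonds form: O3-C6 and C9-C10. No bond between two atoms is gone. C5-C8 rises to a double bond, O3-C5 drops to a single bond, C8-C9 drops to a single bond, and C6-C10 drops from a triple to a double bond. The one group that is changed is the substituent on C10: a methyl group in the methyl member, a 4-fluorophenyl group in the 4-fluorophenyl member. On each side it sits directly on C10, an atom whose bonds change. On the left-hand side C10 is an alkyne carbon, and on the right-hand side it is a ring carbon bonded to C6 and C9. The fluorine atom of the 4-fluorophenyl group stands further off, para to the aryl carbon attached to C10.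

Neither the kind of energy nor the level changes: each number is an electronic reaction energy at B3LYP-D3(BJ)/def2-SVP; the structures of reactants and products were optimised once, in the gas phase, and both media use them; a reaction energy is, for both members, the difference between the separate, relaxed molecules of the two sides, left-hand side subtracted from right-hand side; lower means more negative or less positive, and a lower member is named only where the two differ by more than 1.0 kcal/mol.

The methyl member has a reaction energy of -62.7 kcal/mol in the gas phase, the 4-fluorophenyl member one of -61.2 kcal/mol; the methyl member's reaction energy is the lower of the two, by 1.5 kcal/mol.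

In a conductor-like polarizable continuum model of acetonitrile the reaction energy of the methyl member is -61.0 kcal/mol and that of the 4-fluorophenyl member -59.7 kcal/mol; the methyl member's reaction energy is the lower of the two, by 1.3 kcal/mol.

The 4-fluorophenyl member's reaction energy less the methyl member's equals the energy of an exchange on paper, in which the 4-fluorophenyl member's reaction runs forwards and the methyl member's backwards.

Between the gas phase and the conductor-like model of acetonitrile the shifts in reaction energy are +1.7 kcal/mol for the methyl member, +1.5 kcal/mol for the 4-fluorophenyl member; the difference was +1.5 kcal/mol and becomes +1.3 kcal/mol: a change of 0.2 kcal/mol.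

Within the class (333 counted pairs from 229 reactions), this change of medium shifts a reaction energy by 0.9 kcal/mol and the difference within a pair by 0.4 kcal/mol, median sizes; in eight pairs out of ten the difference changes by at most 1.1 kcal/mol; a lower member is named in the gas phase in 217 pairs; in the conductor-like model of acetonitrile that member stays lower in 196, gives way in 1, and the call is too close in 20; this pair was itself counted.

If a further pair from the class is to be judged, the difference in the gas phase is kept as the estimate in the conductor-like model of acetonitrile, with 1.1 kcal/mol either way covering eight cases out of ten; of the 217 ranked pairs the ranking survives in 196; the 0.4 kcal/mol of a difference compares with 0.9 kcal/mol for a reaction energy on its own: at least double; whether the continuum model is right in itself, these counts do not say.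

Carried over unchanged, this pair's difference would be off by 0.2 kcal/mol, within the 1.1 kcal/mol allowed; the methyl member stays the lower member, in the gas phase and in the conductor-like model of acetonitrile.

How often such an estimate holds was counted on some computed cases of the class; for further cases it may hold less often.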